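`COC(=O)[C:8]#[N+:3][N-:1]C.C[C:7](C1CC1)=[CH2:9]`

We begin at the whiteboard with the ring of five atoms in which the bonds change: C8, N3, N1, C9 and C7. The step as drawn is `COC(=O)[C:8]#[N+:3][N-:1]C.C[C:7](C1CC1)=[CH2:9]>>COC(=O)[C:8]1=[N:3][N:1](C)[CH2:9][C@@:7]1(C)C1CC1`. As drawn, from left to right, this step is a 1,3-dipolar cycloaddition of a nitrile imine to an alkene.

Let us read the structures. C8 carries the ester group and N1 carries a methyl group. In the alkene, C7 bears a methyl group and a cyclopropyl ring, and C9 is the methylene end. Two bonds form, C8-C7 and N1-C9, while C8-N3 drops to a double bond and C7-C9 drops to a single bond. The five atoms close into a new ring.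

Now we ask what we mean by the barrier of this step. Which kind of energy do we quote, and from which zero do we count?

To settle our terms, unless the sentence names something else, read every energy as electronic energy at ωB97M-V/def2-TZVP on geometries from B3LYP-D3(BJ)/def2-SVP in the gas phase and every barrier as measured from the separated molecules. Our reference value is a 9.9 kcal/mol barrier at ωB97M-V/def2-TZVP//B3LYP-D3(BJ)/def2-SVP in the gas phase, in electronic energy, above the separated molecules.

We now walk through the kinds of energy, one at a time. The next entry on the board is a 10.7 kcal/mol barrier at ωB97M-V/def2-TZVP//B3LYP-D3(BJ)/def2-SVP in the gas phase, in electronic energy with zero-point energy, above the separated molecules.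

The enthalpy of activation is the difference in enthalpy between the transition state and the starting molecules.

For this step we write a 10.3 kcal/mol barrier at ωB97M-V/def2-TZVP//B3LYP-D3(BJ)/def2-SVP in the gas phase, in enthalpy, above the separated molecules. Beside it we put a 24.0 kcal/mol barrier at ωB97M-V/def2-TZVP//B3LYP-D3(BJ)/def2-SVP in the gas phase, in free energy (harmonic, 1 atm), above the separated molecules. Treating the low modes gives a 24.5 kcal/mol barrier at ωB97M-V/def2-TZVP//B3LYP-D3(BJ)/def2-SVP in the gas phase, in free energy (low modes after Grimme, 1 atm), above the separated molecules. Turning to the other standard state, we write a 22.1 kcal/mol barrier at ωB97M-V/def2-TZVP//B3LYP-D3(BJ)/def2-SVP in the gas phase, in free energy (harmonic, 1 M), above the separated molecules. Its partner with treated low modes is a 22.6 kcal/mol barrier at ωB97M-V/def2-TZVP//B3LYP-D3(BJ)/def2-SVP in the gas phase, in free energy (low modes after Grimme, 1 M), above the separated molecules.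

So far we have counted from the separated molecules. The two partners also form a complex, and this minimum at the reactant end of the path is a starting point of its own. How far apart do the two zeros lie? Counted from the complex of the two partners the barrier in electronic energy at B3LYP-D3(BJ)/def2-SVP in the gas phase is 6.9 kcal/mol higher than counted from the separated molecules. The depth of the complex is no sharp number here: in a double-zeta basis close partners borrow each other's basis functions, and that lowers both the complex and the transition state by a few kcal/mol against the separated molecules.

We now return to our reference convention for the energy, with the complex as the zero. From there we write a 14.1 kcal/mol barrier at ωB97M-V/def2-TZVP//B3LYP-D3(BJ)/def2-SVP in the gas phase, in electronic energy, above the complex of the two partners. The same zero also carries a 15.8 kcal/mol barrier at ωB97M-V/def2-TZVP//B3LYP-D3(BJ)/def2-SVP in the gas phase, in free energy (low modes after Grimme, 1 atm), above the complex of the two partners.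

Where does the step lead? It has a -66.8 kcal/mol reaction energy at ωB97M-V/def2-TZVP//B3LYP-D3(BJ)/def2-SVP in the gas phase, in electronic energy, between the minima at the two ends of the path. It also has a -59.9 kcal/mol reaction energy at B3LYP-D3(BJ)/def2-SVP in the gas phase, in electronic energy, between the minima at the two ends of the path.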